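`[CH2:6]=[N+:9]=[N-:2].C[C:1](CO)=[CH2:5]`

Student: My notes give one barrier for diazomethane adding to this alkene, but at which level does that number stand, and what do other levels give?

Tutor: Start with the bonds. C6-C1 forms and N2-C5 forms; these are the two new bonds. You can read them off the labelled reaction, `[CH2:6]=[N+:9]=[N-:2].C[C:1](CO)=[CH2:5]>>C[C@@:1]1(CO)[CH2:6][N:9]=[N:2][CH2:5]1`. In `[CH2:6]=[N+:9]=[N-:2]` the methylene carbon C6 is joined to N9, and N9 to the terminal nitrogen N2. In `C[C:1](CO)=[CH2:5]` the carbon C1 carries a methyl group and a hydroxymethyl group and is doubly bonded to the methylene carbon C5. C6 attaches to C1 and N2 to C5, so a ring closes. As drawn, C6-N9 drops to a single bond, and C1-C5 drops to a single bond as well. The product `C[C:1]1(CO)[CH2:6][N:9]=[N:2][CH2:5]1` keeps the methyl and hydroxymethyl groups on C1. At the saddle point the reacting atoms form a ring of five atoms: C1, C6, N9, N2 and C5.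

Now to your question. How high is the saddle point above the two separate molecules, and how does the number depend on the level named with it? A convention comes before any energy: what follows is electronic energy at B3LYP-D3(BJ)/def2-SVP in the gas phase wherever nothing else is named, with each barrier counted from the separated molecules. The saddle point and the minima on both sides were optimised at that level; the other two levels are single points on those structures. At the geometry's own level the step shows a barrier in electronic energy above the separated molecules at B3LYP-D3(BJ)/def2-SVP in the gas phase that comes to 14.4 kcal/mol. What does the product side look like there? The computed answer is a reaction energy in electronic energy between the separate, relaxed molecules of the two sides at B3LYP-D3(BJ)/def2-SVP in the gas phase that comes to -32.5 kcal/mol.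

Next take the level whose name has the other basis set and still carries the dispersion term. Here the calculation finds a barrier in electronic energy above the separated molecules at B3LYP-D3(BJ)/6-31G(d)//B3LYP-D3(BJ)/def2-SVP in the gas phase that comes to 12.7 kcal/mol. As for the shift, set against B3LYP-D3(BJ)/def2-SVP, B3LYP-D3(BJ)/6-31G(d)//B3LYP-D3(BJ)/def2-SVP lowers the barrier, counted from the separated molecules, by 1.7 kcal/mol, both in electronic energy in the gas phase. For the whole step this level has a reaction energy in electronic energy between the separate, relaxed molecules of the two sides at B3LYP-D3(BJ)/6-31G(d)//B3LYP-D3(BJ)/def2-SVP in the gas phase that comes to -36.5 kcal/mol.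

Then comes the level with that same basis set and a name that lacks the dispersion term. On the same structures one obtains a barrier in electronic energy above the separated molecules at B3LYP/6-31G(d)//B3LYP-D3(BJ)/def2-SVP in the gas phase that comes to 19.5 kcal/mol. For the step from end to end there is a reaction energy in electronic energy between the separate, relaxed molecules of the two sides at B3LYP/6-31G(d)//B3LYP-D3(BJ)/def2-SVP in the gas phase that comes to -30.6 kcal/mol. And the shift you asked about: set against B3LYP-D3(BJ)/def2-SVP, B3LYP/6-31G(d)//B3LYP-D3(BJ)/def2-SVP raises the barrier, counted from the separated molecules, by 5.0 kcal/mol, both in electronic energy in the gas phase.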